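Bonds to track in `O[C:3]([C:5](=[O:2])[NH:6]O)=[CH2:8]>>O[C:3](=[C:5]=[O:2])[CH2:8][NH:6]O`: N6-C8 is the one to make, N6-C5 the one to break. A class means here the same pattern of bonds that form, break or change their order, between the same elements; its members are steps of two public data sets, computed anew. The reactant is a neutral, open-chain hydroxamic acid with an enol unit on its acyl carbon. C5 is the carbonyl carbon: it carries O2 through a double bond, with N6 on one side and C3 on the other. N6 bears one hydrogen and a hydroxyl group. C3 is the enol carbon: it bears a hydroxyl group and is double-bonded to C8, a terminal methylene carbon with two hydrogens. The reacting atoms therefore make a chain, N6, C5, C3, C8, with O2 attached to C5. N6 and C8 are the two ends of that chain, with C5 and C3 between them. The step carries N6 from C5 to C8, across C3. N6 takes its hydrogen and its hydroxyl group along. As drawn, no hydrogen changes its atom, and the hydroxyl group on C3 stays on C3. C3-C8 drops to a single bond. C5-C3 rises to a double bond. C5-O2 is drawn double on both sides, so the drawing shows no change there. Neither drawn molecule holds a ring. At the saddle point, N6, C5, C3 and C8 form a ring of four atoms, and O2 lies outside it. The product is a ketene: C5 now bears double bonds to O2 and C3 and nothing else, and the new carbon-nitrogen bond ties the hydroxyamino group to the methylene carbon C8. Gas phase, electronic energies, barriers from the minimum at the reactant end of the path; the geometries come from B3LYP-D3(BJ)/def2-SVP. This step's barrier is 63.5 kcal/mol at B3LYP/def2-SVP and 63.3 kcal/mol at B3LYP-D3(BJ)/def2-SVP: it moves by -0.2 kcal/mol. Over 181 steps of the class, computed alike, that change has a median of -0.4 kcal/mol; its middle eight tenths run from -1.1 kcal/mol to +0.1 kcal/mol: this step lies inside that span. The class's median move, -0.4 kcal/mol, is small: what counts on a next step of this class computed alike is the allowance: the barrier at B3LYP/def2-SVP with the median added came within 0.7 kcal/mol of the barrier at B3LYP-D3(BJ)/def2-SVP in eight of ten or more of these steps. This step's own sum, 63.1 kcal/mol, misses its barrier at B3LYP-D3(BJ)/def2-SVP by 0.2 kcal/mol: within the allowance; with nothing added the two barriers lie 0.2 kcal/mol apart; this step is itself among the 181 steps counted.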